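I read this drawing for the groups at the reacting atoms: `CC[N-:7]/[N+:5](C)=[N:2]/C.COC(=O)[CH:3]=[CH2:8]>>CC[N:7]1[N:5](C)[N:2](C)[C@@H:3](C(=O)OC)[CH2:8]1`.

As drawn, from left to right, this step is a 1,3-dipolar cycloaddition of an azimine to an alkene.

The azimine is a chain of three nitrogens. N7 at one end carries an ethyl group and the formal negative charge. N5 in the middle carries a methyl group and the formal positive charge. N2 at the other end carries a methyl group and is double-bonded to N5. In the alkene, C3 bears a hydrogen and the ester group, a methoxycarbonyl, and C8 is a methylene end. Two bonds form in this step: N2-C3 and N7-C8. N2-N5 drops to a single bond, and C3-C8 drops to a single bond. The product is a five-membered ring of three nitrogens and two carbons, in the ring order N7, N5, N2, C3, C8, and its formal charges are gone. C3 is a stereocentre in the product, with the ester group, a hydrogen, N2 and C8 attached.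

A barrier is counted from the separated molecules; the level is B3LYP-D3(BJ)/def2-SVP throughout, and the kind of energy is electronic; the structures are the gas-phase ones throughout, and a solvent model is laid on them in single-point calculations. The path computed for this step runs through the endo saddle point.

For this step the calculation gives a barrier of 9.5 kcal/mol in a conductor-like polarizable continuum model of acetonitrile and of 9.0 kcal/mol in the SMD (solvation model based on density) continuum model of acetonitrile; the shift with the change of model is -0.5 kcal/mol.

Across the 224 steps counted in this class, the shift of the barrier has -0.7 kcal/mol as its median and -1.2 kcal/mol to -0.3 kcal/mol as the span of eight in ten; this step belongs to those counted and lies within that span.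

When a further step of the class is taken up, the barrier in the conductor-like model of acetonitrile less 0.7 kcal/mol serves as the estimate of the one in the SMD model of acetonitrile; the margin that goes with the estimate is 0.5 kcal/mol (so far does the span reach from its median); the margin speaks of the shift alone and leaves open whether either model is right; with 0.5 kcal/mol of margin on 0.7 kcal/mol, eight cases of ten share the sign of the shift, while its size runs from -1.2 kcal/mol to -0.3 kcal/mol.

With this step's own numbers the rule reads 9.5 kcal/mol less 0.7 kcal/mol, or 8.8 kcal/mol; the calculation in the SMD model of acetonitrile gives 9.0 kcal/mol; the two lie 0.2 kcal/mol apart, inside the margin; the barrier in the conductor-like model of acetonitrile, left as it is, lies 0.5 kcal/mol from the value computed in the SMD model of acetonitrile.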